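`O=c1o[cH:6][cH:1][cH:2][cH:8]1` is a six-membered ring with one ring oxygen and a carbonyl carbon bonded to it. C6 is bonded to the ring oxygen and C8 to the carbonyl carbon, and each of them carries one hydrogen. In `C[C:4](C)=[CH:3]Cl`, C4 carries two methyl groups, while C3 carries chlorine and one hydrogen. The step as drawn is `O=c1o[cH:6][cH:1][cH:2][cH:8]1.C[C:4](C)=[CH:3]Cl>>C[C:4]1(C)[C@H:8]2C(=O)O[C@H:6]([CH:1]=[CH:2]2)[C@@H:3]1Cl`. As drawn, from left to right, this step is a Diels-Alder reaction of a 2-pyrone with an alkene. The pyrone supplies the ring carbons C6, C1, C2 and C8, and the alkene supplies C3 and C4. Two new bonds stand on the product side: C8-C4 forms between the ring carbon beside the carbonyl group and the carbon with the two methyl groups, and C6-C3 forms between the ring carbon beside the ring oxygen and the carbon with the chlorine. Within the pyrone ring, C8-C2 and C1-C6 each drops to a single bond, and C2-C1 rises to a double bond. C4-C3 drops to a single bond. No bond is lost outright and no atom leaves: `C[C:4]1(C)[C@@H:8]2[CH:2]=[CH:1][C@@H:6](OC2=O)[C@@H:3]1Cl` holds every atom of both reactants. In it, C6 and C8 are bridgeheads, linked through C1 and C2, through the ring oxygen and the carbonyl carbon, and through C3 and C4. The comparison is of electronic energies in the gas phase; both levels are run on one set of geometries, from B3LYP-D3(BJ)/def2-SVP; each reaction energy is taken between the separate, relaxed molecules of the two sides. The reaction energy of this step is -23.8 kcal/mol at M06-2X/def2-TZVP, -28.0 kcal/mol at ωB97M-V/def2-TZVP: the reaction energy shifts by -4.2 kcal/mol. In this class, with 317 steps counted, shifts run from -4.7 kcal/mol to -3.5 kcal/mol in eight cases of ten, with a median of -4.1 kcal/mol; this step is among those counted and lies inside that span. With a further step of this class in hand, the reaction energy at ωB97M-V/def2-TZVP is estimated as the one at M06-2X/def2-TZVP less 4.1 kcal/mol, usually to within 0.6 kcal/mol, that span's farthest reach from its median; the margin is on the shift between the two levels alone, not on how accurate either level is. Applied to this step, the rule turns -23.8 kcal/mol into -27.9 kcal/mol (less 4.1 kcal/mol), where ωB97M-V/def2-TZVP gives -28.0 kcal/mol, 0.1 kcal/mol away, inside the margin.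

How often such an estimate holds was counted on some computed cases of the class; for further cases it may hold less often.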